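I start at the reactant end of the path, with the two partners as drawn: `C[N+:2](=[CH2:4])[N-:8]C(=O)C(F)(F)F.C/[CH:5]=[CH:9]\[N+](=O)[O-]>>C[N:2]1[CH2:4][C@H:9]([N+](=O)[O-])[C@H:5](C)[N:8]1C(=O)C(F)(F)F`. As drawn, from left to right, this step is a 1,3-dipolar cycloaddition of an azomethine imine to an alkene.

One partner is `[CH2:4]=[N+:2](C)[N-:8]C(=O)C(F)(F)F`. I read it atom by atom. N2 carries a methyl group and the positive charge. A double bond joins N2 to C4, a methylene end. N2 also holds N8, which carries the negative charge and bears a carbonyl group that ends in a trifluoromethyl group. The other partner is `C/[CH:5]=[CH:9]\[N+](=O)[O-]`. A double bond joins C5 to C9. C5 carries a methyl group. C9 carries the nitro group.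

Now the target, `C[C@H:5]1[C@@H:9]([N+](=O)[O-])[CH2:4][N:2](C)[N:8]1C(=O)C(F)(F)F`. It holds a five-membered ring. Going round that ring, I meet N2, C4, C9, C5 and N8. That settles the connections. C4 joins C9 and N8 joins C5, so a ring closes. Two bonds form: C4-C9 and N8-C5. C4-N2 drops to a single bond. C9-C5 drops to a single bond. The methyl group stays on C5 and the nitro group stays on C9. The methyl group on N2 stays too, and so does the carbonyl group on N8.

The transition state has the exo shape, with the nitro group as reference group. The path has a single stage. I take that as given.

The drawing ends there. Heights and positions along the path are open, and for those I go to the calculation. Unless something else is named, an energy here is an electronic energy at B3LYP-D3(BJ)/def2-SVP in the gas phase and a barrier is counted from the complex of the two partners. By bond order is meant the Wiberg bond order in the IAO basis. I now look at C4-C9 and N8-C5. Once 1% of the stretch of the path in which the bonds change lies behind, the electronic energy at B3LYP-D3(BJ)/def2-SVP in the gas phase has come to 2.5 kcal/mol above the complex of the two partners; C4-C9 measures 2.81 Å (bond order 0.05), N8-C5 measures 2.59 Å (0.07).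

I note those distances and move on. Where does the transition state lie? The transition state lies at 45% of the stretch of the path in which the bonds change. How high is it? The calculation gives a barrier of 8.7 kcal/mol above the complex of the two partners, in electronic energy at B3LYP-D3(BJ)/def2-SVP in the gas phase. Beside it stands a barrier of 11.9 kcal/mol above the complex of the two partners, in electronic energy at ωB97M-V/def2-TZVP//B3LYP-D3(BJ)/def2-SVP in the gas phase. How far have the bond changes come at that point? Judged by how far the bond changes have come at the transition state, 34% on average (under 40% early, over 60% late), the transition state is early; the per cent of the stretch says where it lies on the way, which is another measure.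

I commit to that and go on. Next I read C4, C9, N8 and C5 once more. Once 97% of the stretch of the path in which the bonds change lies behind, the electronic energy at B3LYP-D3(BJ)/def2-SVP in the gas phase has come to 20.7 kcal/mol below the complex of the two partners; C4-C9 measures 1.55 Å (bond order 0.94), N8-C5 measures 1.62 Å (0.87). The path goes on beyond the point at 97% of that stretch: the energy there is still 10.4 kcal/mol above the minimum at the product end of the path. For the step as a whole, the calculation has a reaction energy that comes to -31.1 kcal/mol between the minima at the two ends of the path, in electronic energy at B3LYP-D3(BJ)/def2-SVP in the gas phase.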